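Notes on one ring opening: `O=[C:5]1[CH2:7]/[C:3](=C\c2ncco2)[O:8]1>>O=[C:5]=[CH2:7].C(c1ncco1)=[C:3]=[O:8]`.

C7-C3 and C5-O8 are the two bonds that have to break, and no bond forms between atoms that start apart. The reactant is a four-membered lactone whose ring runs C5, C7, C3, O8 and back to C5. C5 is the ring's carbonyl carbon, with its exocyclic oxygen. C7 is a bare methylene carbon, bearing only hydrogens apart from its two ring bonds. C3 bears the ring oxygen O8 and an exocyclic double bond to a carbon with one hydrogen. That outer carbon carries the only substituent in the molecule, an oxazole ring, joined through the carbon that lies between the oxazole's nitrogen and oxygen. The oxazole ring has five atoms and stands one atom away from C3.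

The four-membered ring comes apart into two ketenes. C7-C5 rises to a double bond, and C5 now bears its oxygen and the methylene carbon C7 in plain ketene. O8-C3 rises to a double bond, and C3 is now the central carbon of the second ketene, between O8 and the outer carbon with the oxazole.

For this reaction's class there is a card (the numbers of one class's reactions, counted together), made from 54 reactions that we computed ourselves; as drawn, each is a [2+2] cycloreversion of a 4-alkylidene beta-lactone to two ketenes; these reactions all start from a beta-lactone with no group at position 3 and an exocyclic double bond at position 4 whose outer carbon bears either one group or methyl and a second group, a 4-isopropylidene beta-lactone with one group at position 3, or a 4-methylene beta-lactone with methyl and a second group at position 3. At ωB97M-V/def2-TZVP//B3LYP-D3(BJ)/def2-SVP in the gas phase, all energies are electronic; a barrier counts from the minimum at the reactant end of the path. 49.7 kcal/mol is the card's median barrier, and 45.1 kcal/mol to 54.1 kcal/mol holds eight of ten of its barriers. The card's test on itself: each member is left out in turn and given the median of the others; the mean absolute error is 2.6 kcal/mol, and 52% of the estimates lie within two kcal/mol. Estimated from the other members alone, this reaction's barrier is 49.7 kcal/mol. The calculation on this reaction itself puts the barrier at 40.6 kcal/mol. Against the card's middle eight tenths this barrier lies under the span's lower end. The estimate is 9.1 kcal/mol too high; this miss is larger than the card's mean error, 2.6 kcal/mol. At the saddle point, in eight of ten of the card's reactions C7-C3 measures between 1.61 Å and 1.77 Å; the card's estimate is 1.65 Å, the calculated length 1.60 Å; in eight of ten of the card's reactions C5-O8 measures between 2.32 Å and 2.46 Å; the card's estimate is 2.42 Å, the calculated length 2.35 Å.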